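`CC(C)/[CH:8]=[S+:5]/[O-:7].Fc1cccc([CH:3]=[CH2:2])c1>>CC(C)[C@@H:8]1[S:5][O:7][C@H:3](c2cccc(F)c2)[CH2:2]1`

`CC(C)/[CH:8]=[S+:5]/[O-:7].c1coc([CH:3]=[CH2:2])c1>>CC(C)[C@@H:8]1[S:5][O:7][C@H:3](c2ccco2)[CH2:2]1`

Read from left to right, both reactions drawn here are of one class: each is a 1,3-dipolar cycloaddition of a sulfine (a thiocarbonyl oxide) to an alkene.

The 3-fluorophenyl member and the 2-furyl member use one and the same sulfine. Its carbon, C8, carries an isopropyl group and one hydrogen and is double-bonded to S5, and S5 also carries O7. As drawn, S5 has the positive formal charge and O7 the negative one. Each alkene has a terminal methylene carbon, C2, double-bonded to C3, and C3 carries one hydrogen and a ring group.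

In both members C8-C2 forms and O7-C3 forms, so the two ends of the sulfine chain close onto the two alkene carbons. No bond is drawn as breaking. C8-S5 drops to a single bond, and C2-C3 drops to a single bond.

The one change is the ring group on C3, an atom that gains a new bond. In the 3-fluorophenyl member it is a benzene ring with fluorine meta to the link to C3. In the 2-furyl member it is a furan, a five-membered ring holding one oxygen, joined to C3 through the ring carbon next to that oxygen.

Each product is a neutral saturated ring of five atoms: C8, S5, O7, C3 and C2, with one sulfur, one oxygen and three carbons. The isopropyl group stays on C8, and the ring group stays on C3.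

Both media use one set of geometries, optimised in the gas phase; a gap is called only where it is larger than 1.0 kcal/mol; the zero of both barriers is the separated molecules; all barriers here are electronic energies from one level, B3LYP-D3(BJ)/def2-SVP. In the gas phase the calculation gives 4.0 kcal/mol for the 3-fluorophenyl member and 3.0 kcal/mol for the 2-furyl member, a gap of 1.0 kcal/mol: too close to call. For the 3-fluorophenyl member the barrier in a conductor-like polarizable continuum model of toluene is 4.5 kcal/mol, for the 2-furyl member it is 2.9 kcal/mol: the 2-furyl member has the lower barrier, by 1.6 kcal/mol. Set against the gas phase, the conductor-like model of toluene moves the 3-fluorophenyl member's barrier by +0.5 kcal/mol and the 2-furyl member's by -0.1 kcal/mol; the gap between the two, counted as the 2-furyl member's barrier less the 3-fluorophenyl member's, changes from -1.0 kcal/mol to -1.6 kcal/mol, by 0.6 kcal/mol. Taking the counted pairs of the class together, 436 pairs of 356 reactions, a barrier's move has a median size of 1.2 kcal/mol, a gap's move one of 0.3 kcal/mol, and eight of ten gaps move by no more than 0.6 kcal/mol; the order that is called in the gas phase, in 297 pairs, stands in the conductor-like model of toluene in 272, is turned round in none and is too close to call in 25; this pair is one of those counted. Turning to a further pair of the class, the gap in the conductor-like model of toluene is estimated as the gap in the gas phase, plus or minus 0.6 kcal/mol in eight cases of ten; the barriers themselves move at least twice as far: 1.2 kcal/mol in the median against 0.3 kcal/mol; these numbers are on the change of medium alone, not on how true the continuum model is. This pair's own move of the gap, 0.6 kcal/mol, lies within the 0.6 kcal/mol that covers eight cases of ten; too close to call in the gas phase, the pair's order is called in the conductor-like model of toluene: the 2-furyl member has the lower barrier.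

How often such an estimate holds was counted on some computed cases of the class; for further cases it may hold less often.

A basis as small as def2-SVP describes oxidised sulfur poorly. With the geometries unchanged, a better level, ωB97M-V/def2-TZVP, gives gas-phase barriers of 15.7 kcal/mol for the 3-fluorophenyl member and 13.9 kcal/mol for the 2-furyl member.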